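How high is the barrier of the step `c1c(ccc(-n2c([c:7]([Cl:6])nc2CC)-c2c(F)cccc2F)c1)Cl.C1C[NH:9]CC1>>[NH+:9]1([c:7]2nc(n(-c3ccc(Cl)cc3)c2-c2c(cccc2F)F)CC)CCCC1.[Cl-:6]`, and what does that number depend on?

The core of the substrate is a five-membered ring with two nitrogens, one of which carries a chlorophenyl group, while an ethyl group sits on the ring carbon between them. C7 carries Cl6, and its ring neighbours are the other nitrogen and a carbon that bears a phenyl ring with two fluorines. N9 of the pyrrolidine carries one hydrogen. C7-N9 forms and C7-Cl6 breaks. In the product N9 is bonded to C7 and carries a hydrogen and a positive formal charge, and chlorine has left as chloride. The change drawn is an attack of a neutral amine on a heteroaryl carbon that carries chlorine.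

Two questions are open: in which kind of energy is the barrier quoted, and from which zero is it counted? In this answer, counting starts at the isolated molecules, with gas-phase electronic energy, save where noted. Both geometries and energies stem from OrbMol v2, a neural network potential. The calculation gives the step a 27.3 kcal/mol barrier above the isolated molecules, in electronic energy. The barrier is that of a single starting conformer.

Now the kind of energy. The step has a 42.2 kcal/mol barrier above the isolated molecules, in free energy (low modes after Grimme, 298 K, 1 atm). Free energy instead of electronic energy lifts the barrier measured from the separated molecules by 14.9 kcal/mol. The treatment of low modes after Grimme gives each vibration an entropy between that of a harmonic oscillator and that of a free rotor, closer to the rotor the softer the vibration, while zero-point energy and enthalpy stay harmonic.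

From where is the barrier counted? Two partners offer two zeros. The electronic barrier is 5.5 kcal/mol higher from the two partners' complex than from the separated molecules. The same saddle point thus carries a second pair of numbers. One of them is a 32.8 kcal/mol barrier above the complex of both partners, in electronic energy. The other is a 34.5 kcal/mol barrier above the complex of the two partners, in free energy.

Where does the step lead? This step has a reaction energy of -19.9 kcal/mol between the minima at either end, the products lying together as an ion pair (from the complex, not from the separate molecules), in electronic energy. The potential approximates ωB97M-V in def2-TZVPD. The energy of the saddle point was lowered by three tenths of a kcal/mol, to agree with DFT on related steps.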